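`CC(C)/[CH:4]=[S+:3]/[O-:1].C[C:2](C(F)F)=[CH2:6]`

On C4 sit an isopropyl group and one hydrogen, and C4 is double-bonded to S3, which carries O1. On the alkene, C2 bears a methyl group and a difluoromethyl group, while C6 is a plain methylene end. The reaction as drawn is `CC(C)/[CH:4]=[S+:3]/[O-:1].C[C:2](C(F)F)=[CH2:6]>>CC(C)[C@H:4]1[S:3][O:1][CH2:6][C@:2]1(C)C(F)F`. Two bonds must form: C4-C2 and O1-C6. C4-S3 drops to a single bond, and C2-C6 drops to a single bond. The step drawn here, read from left to right, is a 1,3-dipolar cycloaddition of a sulfine (a thiocarbonyl oxide) to an alkene. At the transition state the reacting atoms form a ring of five atoms, and its shape is endo. Endo and exo go by the alkene's methyl group here, and not by its difluoromethyl group.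

The saddle point and the minima on both sides were optimised at B3LYP-D3(BJ)/def2-SVP in gas phase. Every other level here is a single point on those geometries. For a chemist planning this ring, two things are open. How high is the barrier between these two molecules and the product? And what number does each level put on it?

For what comes now, barriers are counted from the separated molecules; unless something else is named they are given in electronic energy, in the gas phase, at B3LYP-D3(BJ)/def2-SVP. The calculation gives a barrier in electronic energy above the separated molecules at B3LYP-D3(BJ)/def2-SVP in the gas phase that comes to 9.8 kcal/mol. The whole step carries a -43.4 kcal/mol reaction energy in electronic energy between the separate, relaxed molecules of the two sides at B3LYP-D3(BJ)/def2-SVP in the gas phase. At B3LYP-D3(BJ)/def2-SVP, in electronic energy, the D3(BJ) dispersion term lowers the barrier, counted from the separated molecules, by 10.8 kcal/mol.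

Now the other levels, taken name by name. Next comes a barrier in electronic energy above the separated molecules at B3LYP/def2-SVP//B3LYP-D3(BJ)/def2-SVP in the gas phase that comes to 20.6 kcal/mol. Alongside stands a -32.3 kcal/mol reaction energy in electronic energy between the separate, relaxed molecules of the two sides at B3LYP/def2-SVP//B3LYP-D3(BJ)/def2-SVP in the gas phase. Another basis set brings a barrier in electronic energy above the separated molecules at B3LYP/6-31G(d)//B3LYP-D3(BJ)/def2-SVP in the gas phase that comes to 21.3 kcal/mol. With it comes a -30.1 kcal/mol reaction energy in electronic energy between the separate, relaxed molecules of the two sides at B3LYP/6-31G(d)//B3LYP-D3(BJ)/def2-SVP in the gas phase. Set against B3LYP-D3(BJ)/def2-SVP, B3LYP/6-31G(d)//B3LYP-D3(BJ)/def2-SVP raises the barrier, counted from the separated molecules, by 11.6 kcal/mol, both in electronic energy in the gas phase.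

Another functional follows, in two basis sets. The first entry is a barrier in electronic energy above the separated molecules at M06-2X/6-311+G(d,p)//B3LYP-D3(BJ)/def2-SVP in the gas phase that comes to 14.9 kcal/mol. Alongside stands a -45.7 kcal/mol reaction energy in electronic energy between the separate, relaxed molecules of the two sides at M06-2X/6-311+G(d,p)//B3LYP-D3(BJ)/def2-SVP in the gas phase. Set against B3LYP-D3(BJ)/def2-SVP, M06-2X/6-311+G(d,p)//B3LYP-D3(BJ)/def2-SVP raises the barrier, counted from the separated molecules, by 5.2 kcal/mol, both in electronic energy in the gas phase. The second entry is a barrier in electronic energy above the separated molecules at M06-2X/def2-TZVP//B3LYP-D3(BJ)/def2-SVP in the gas phase that comes to 21.5 kcal/mol. With it comes a -34.4 kcal/mol reaction energy in electronic energy between the separate, relaxed molecules of the two sides at M06-2X/def2-TZVP//B3LYP-D3(BJ)/def2-SVP in the gas phase. Set against B3LYP-D3(BJ)/def2-SVP, M06-2X/def2-TZVP//B3LYP-D3(BJ)/def2-SVP raises the barrier, counted from the separated molecules, by 11.8 kcal/mol, both in electronic energy in the gas phase.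

One further functional remains. Its entry is a barrier in electronic energy above the separated molecules at ωB97X-D/def2-SVP//B3LYP-D3(BJ)/def2-SVP in the gas phase that comes to 14.7 kcal/mol. The whole step there carries a -48.8 kcal/mol reaction energy in electronic energy between the separate, relaxed molecules of the two sides at ωB97X-D/def2-SVP//B3LYP-D3(BJ)/def2-SVP in the gas phase. Set against B3LYP-D3(BJ)/def2-SVP, ωB97X-D/def2-SVP//B3LYP-D3(BJ)/def2-SVP raises the barrier, counted from the separated molecules, by 5.0 kcal/mol, both in electronic energy in the gas phase.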